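Look at what sits around the reacting atoms: `C/[N:9]=[CH:2]/[CH:7]=[C:4](/c1ccccc1Cl)[O:6][C:3](C)=O>>C[N:9](/[CH:2]=[CH:7]\[C:4](c1ccccc1Cl)=[O:6])[C:3](C)=O`. On the left, N9 carries a methyl group and is double-bonded to C2. C2 is joined to C7, and C7 is double-bonded to C4. C4 bears the chlorophenyl ring and O6, and O6 carries the acetyl group, whose carbonyl carbon is C3. On the right, the acetyl group sits on N9 beside the methyl group, and O6 is a ketone oxygen on C4. N9-C3 forms and O6-C3 breaks. C2-C7 and C4-O6 each rise to a double bond, while N9-C2 and C7-C4 each drop to a single bond. The step drawn here, read from left to right, is a 1,5-shift of an acyl group from oxygen to nitrogen.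

The forecaster reasoned that the imine nitrogen was a real nucleophile and the acetyl carbon a good electrophile. It argued that a neutral shift should pay for localising charge on N9 and O6 with no solvent to help. The forecaster expected the barrier to carry that cost. For the overall energy, the forecaster reasoned that the step would trade an imine and an enol ester for an amide and a conjugated aryl ketone. It thought an amide should be considerably better stabilised than an ester. It judged a ketone to be more stable than its enol ester. It argued that the nitrogen lone pair should conjugate through C2 and C7 into the ketone. The forecaster concluded that the step should run clearly downhill.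

Now to the energies. Barriers are counted from the reactant at its lowest located minimum; unless something else is named they are given in electronic energy, in the gas phase, at ωB97M-V/def2-TZVP//B3LYP-D3(BJ)/def2-SVP. The climb to the saddle point comes out as a barrier in electronic energy above the reactant at its lowest located minimum at ωB97M-V/def2-TZVP//B3LYP-D3(BJ)/def2-SVP in the gas phase that comes to 11.4 kcal/mol. The blind forecast of 27.0 kcal/mol for the barrier in electronic energy above the reactant at its lowest located minimum at ωB97M-V/def2-TZVP//B3LYP-D3(BJ)/def2-SVP in the gas phase lies 15.6 kcal/mol over the calculated value.

The same saddle point can be quoted in other kinds of energy. Zero-point energy brings a barrier in electronic energy with zero-point energy above the reactant at its lowest located minimum at ωB97M-V/def2-TZVP//B3LYP-D3(BJ)/def2-SVP in the gas phase that comes to 11.7 kcal/mol. Enthalpy shows a barrier in enthalpy above the reactant at its lowest located minimum at ωB97M-V/def2-TZVP//B3LYP-D3(BJ)/def2-SVP in the gas phase that comes to 10.8 kcal/mol. Free energy comes next, with a barrier in free energy (harmonic, 1 atm) above the reactant at its lowest located minimum at ωB97M-V/def2-TZVP//B3LYP-D3(BJ)/def2-SVP in the gas phase that comes to 13.5 kcal/mol. The treatment of low modes after Grimme places each vibration's entropy between that of a harmonic oscillator and that of a free rotor, the softer the vibration the closer to the rotor, while zero-point energy and enthalpy stay harmonic. That treatment yields a barrier in free energy (low modes after Grimme, 1 atm) above the reactant at its lowest located minimum at ωB97M-V/def2-TZVP//B3LYP-D3(BJ)/def2-SVP in the gas phase that comes to 12.9 kcal/mol. A change of standard state brings a barrier in free energy (harmonic, 1 M) above the reactant at its lowest located minimum at ωB97M-V/def2-TZVP//B3LYP-D3(BJ)/def2-SVP in the gas phase that comes to 13.5 kcal/mol. With both changes the calculation has a barrier in free energy (low modes after Grimme, 1 M) above the reactant at its lowest located minimum at ωB97M-V/def2-TZVP//B3LYP-D3(BJ)/def2-SVP in the gas phase that comes to 12.9 kcal/mol.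

Now the method, on unchanged structures. Keeping the structures of the saddle point and of the minima on both sides as B3LYP-D3(BJ)/def2-SVP gave them, the barrier in electronic energy above the reactant at its lowest located minimum in the gas phase is 8.7 kcal/mol at B3LYP-D3(BJ)/def2-SVP, 11.8 kcal/mol at M06-2X/def2-TZVP, 8.8 kcal/mol at PBE0-D3(BJ)/def2-TZVP, 9.3 kcal/mol at ωB97X-D/def2-SVP and 11.4 kcal/mol at ωB97M-V/def2-TZVP. Each method can also be set against the one that made the geometries. For the first pair, going from B3LYP-D3(BJ)/def2-SVP to M06-2X/def2-TZVP//B3LYP-D3(BJ)/def2-SVP, in electronic energy in the gas phase, raises the barrier, counted from the reactant at its lowest located minimum, by 3.1 kcal/mol. For the second pair, going from B3LYP-D3(BJ)/def2-SVP to PBE0-D3(BJ)/def2-TZVP//B3LYP-D3(BJ)/def2-SVP, in electronic energy in the gas phase, moves the barrier, counted from the reactant at its lowest located minimum, by 0.1 kcal/mol, which counts as about the same. For the third pair, going from B3LYP-D3(BJ)/def2-SVP to ωB97X-D/def2-SVP//B3LYP-D3(BJ)/def2-SVP, in electronic energy in the gas phase, moves the barrier, counted from the reactant at its lowest located minimum, by 0.6 kcal/mol, which counts as about the same.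

Where does the step lead? The path closes on a reaction energy in electronic energy between the minima at the two ends of the path at ωB97M-V/def2-TZVP//B3LYP-D3(BJ)/def2-SVP in the gas phase that comes to -5.9 kcal/mol. The geometry's own method has a reaction energy in electronic energy between the minima at the two ends of the path at B3LYP-D3(BJ)/def2-SVP in the gas phase that comes to -6.3 kcal/mol. The two sides show a reaction energy in electronic energy between the separate, relaxed molecules of the two sides at ωB97M-V/def2-TZVP//B3LYP-D3(BJ)/def2-SVP in the gas phase that comes to -8.5 kcal/mol. The blind forecast of -16.0 kcal/mol for the reaction energy in electronic energy between the separate, relaxed molecules of the two sides at ωB97M-V/def2-TZVP//B3LYP-D3(BJ)/def2-SVP in the gas phase lies 7.5 kcal/mol under the calculated value.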